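`O=S(=O)(c1ccccc1)[N:5]=[N+:6]=[N-:1].C[C:3]([N+](=O)[O-])=[CH2:7]>>C[C@:3]1([N+](=O)[O-])[N:1]=[N:6][N:5](S(=O)(=O)c2ccccc2)[CH2:7]1`

`C[Si](C)(C)[N:5]=[N+:6]=[N-:1].C[C:3]([N+](=O)[O-])=[CH2:7]>>C[Si](C)(C)[N:5]1[N:6]=[N:1][C@:3](C)([N+](=O)[O-])[CH2:7]1`

The two reactions shown share their class: either one, taken from left to right as drawn, is a 1,3-dipolar cycloaddition of an azide to an alkene.

The phenylsulfonyl member and the trimethylsilyl member start from the same alkene on the left-hand side: C3 and C7 are joined by a double bond, C3 carries a methyl group and a nitro group, and C7 is a methylene end. The partner on that side is in each case an azide, a chain of three nitrogens in the order N5, N6, N1, joined by double bonds, with a formal plus charge on N6 and a formal minus charge on N1.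

The right-hand side of each reaction is one molecule built on a five-membered ring of N1, N6, N5, C7 and C3. Two bonds form in both members: N5-C7 forms and N1-C3 forms. C7-C3 drops to a single bond, and N5-N6 drops to a single bond; no bonded pair of atoms is separated. The formal charges of the azide chain are gone, and C3 is now a stereocentre, drawn in one configuration.

The one group that is changed sits on N5. The phenylsulfonyl member has a sulfur there, bearing two oxygens and a phenyl ring; the trimethylsilyl member has a silicon there, bearing three methyl groups. On the left-hand side that group stands on an end of the azide chain, directly on an atom whose bonds change. On the right-hand side it stands on that same atom, now the ring nitrogen bonded to N6 and C7.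

Lower means further towards the negative; at 1.0 kcal/mol or less apart, two reaction energies are too close to call; one definition serves both members: right-hand side less left-hand side, taken between the separate, relaxed molecules of the two sides; gas phase and electronic energy are common to the four reaction energies; at neither level is a structure relaxed again: reactants and products stand as optimised at B3LYP-D3(BJ)/def2-SVP.

Taken at B3LYP-D3(BJ)/def2-SVP, the reaction energy is -25.6 kcal/mol in the phenylsulfonyl member's case and -21.3 kcal/mol in the trimethylsilyl member's; the difference comes to 4.3 kcal/mol, and the lower value belongs to the phenylsulfonyl member.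

At ωB97M-V/def2-TZVP, -28.3 kcal/mol is computed as the reaction energy of the phenylsulfonyl member, -24.3 kcal/mol as that of the trimethylsilyl member, so that the phenylsulfonyl member lies 4.0 kcal/mol lower.

On paper, the trimethylsilyl member's reaction forwards and the phenylsulfonyl member's backwards add up to an exchange, whose energy is the trimethylsilyl member's reaction energy less the phenylsulfonyl member's.

On going from B3LYP-D3(BJ)/def2-SVP to ωB97M-V/def2-TZVP the reaction energy of the phenylsulfonyl member shifts by -2.7 kcal/mol, the one of the trimethylsilyl member by -3.0 kcal/mol; the difference between the two changes by 0.3 kcal/mol, from +4.3 kcal/mol to +4.0 kcal/mol.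

Within the class (837 counted pairs from 758 reactions), the median shift of a reaction energy is 2.8 kcal/mol in size, the median change of a difference 0.4 kcal/mol; eight in ten differences change by 1.0 kcal/mol or less; of 574 pairs with a lower member at B3LYP-D3(BJ)/def2-SVP, that member is still the lower at ωB97M-V/def2-TZVP in 482, the other one in 3, and the call is too close in 89; this pair was itself counted for the class.

In the case of one more pair from this class, the difference at ωB97M-V/def2-TZVP can be put equal to the one at B3LYP-D3(BJ)/def2-SVP, a rule that is off by 1.0 kcal/mol or less eight times out of ten; the lower member stays the lower in 482 of 574 pairs that can be ranked; one reaction energy alone shifts by 2.8 kcal/mol in the median, at least double the 0.4 kcal/mol of a difference; the accuracy of either level is not what these counts test.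

In this pair the difference changes by 0.3 kcal/mol, within the rule's 1.0 kcal/mol; the ranking is the same both times: the phenylsulfonyl member lies lower at B3LYP-D3(BJ)/def2-SVP and at ωB97M-V/def2-TZVP.

How often such an estimate holds was counted on some computed cases of the class; for further cases it may hold less often.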